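Notes on this one, for later. The forecaster could see the two structures, the bonds that change, the level, the medium and the question asked; it could see no number from the calculation, no energy, no distance and no orbital. The step as drawn: `C[N+:5](=[CH2:1])[N-:2]C(=O)C(F)(F)F.CC(=O)O[CH:9]=[CH2:7]>>CC(=O)O[C@@H:9]1[N:2](C(=O)C(F)(F)F)[N:5](C)[CH2:1][CH2:7]1`. The step drawn here, read from left to right, is a 1,3-dipolar cycloaddition of an azomethine imine to an alkene. Partner A is `[CH2:1]=[N+:5](C)[N-:2]C(=O)C(F)(F)F`, which bears C1, N2 and N5, and partner B is `[CH2:7]=[CH:9]OC(C)=O`, which bears C7 and C9.

Reading the drawing comes next. In partner A, C1 is a methylene carbon double-bonded to N5. N5 carries a methyl group and a formal positive charge, and N2 carries a formal negative charge and the trifluoroacetyl group. In partner B, C7 is the terminal methylene carbon and C9 carries the acetoxy group. The bonds that must form are C1-C7 and N2-C9. C1-N5 drops to a single bond, and C7-C9 drops to a single bond. The product has a five-membered ring with two adjacent nitrogens.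

Now the forecaster's line of thought. The forecaster reasoned that the acetoxy oxygen would push density onto C7 and leave C9 as the more positive end. It reasoned that the trifluoroacetyl group would pull density out of partner A and lower its empty orbital. The forecaster expected the main interaction to be donation from the filled orbital of partner B into that empty orbital. It pictured the largest lobes on C1 and C7, and it concluded that C1-C7 should form first. The forecaster thought that N2 would be slower to bond because its charge would be spread onto the carbonyl oxygen. It guessed a separate length for each forming bond, and it expected the one at N2 to be the longer of the two. The forecaster reasoned that an alkene of this kind should react readily with so activated a partner. It guessed a figure for the barrier from this, counted from the complex of the two partners. The forecaster argued that the new ring would be far from closed and the product much more stable. It concluded that the transition state should lie early on the path.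

Now the calculation, geometry to begin with. The transition state it locates has the exo shape. Along the path the bonds change in one stage. The optimised structure has C1-C7 at 2.15 Å at the transition state, and the forecast of 2.20 Å for C1-C7 came out 0.05 Å too long, which counts as a hit. At the nitrogen end the same structure has N2-C9 at 2.34 Å, and the forecast of 2.50 Å for N2-C9 came out 0.16 Å too long. For scale, the finished ring has C1-C7 at 1.54 Å at the product end of the path and N2-C9 at 1.47 Å.

How far have the bonds come at that point? That question needs bond orders, and the charges are IAO charges and the bond orders are of Wiberg's kind, in the IAO basis, at B3LYP-D3(BJ)/def2-SVP. The new bonds carry a bond order of 0.39 for C1-C7 at the transition state and a bond order of 0.22 for N2-C9. The former double bonds carry a bond order of 1.40 for C1-N5 and a bond order of 1.52 for C7-C9. C1-C7 has covered 38% of the way to its product bond order, and N2-C9 has covered 22% of the way to its product bond order. Along the path N2-C9 lags behind C1-C7, and the pair shows a synchronicity of 0.73 at the transition state. The two forming bonds have made 30% of their change in bond order on average at the transition state. The blind forecast that the transition state would be early holds: the transition state is early.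

Next, the charge that passes between the partners. Partner B has given up 0.08 e of charge at the transition state, and partner A has taken up 0.08 e of charge at the transition state. The frontier orbitals go in the notes as well. Partner A comes with the HOMO of partner A at -6.7 eV at B3LYP-D3(BJ)/def2-SVP and the LUMO of partner A at -2.4 eV at B3LYP-D3(BJ)/def2-SVP. Partner B comes with the HOMO of partner B at -7.0 eV at B3LYP-D3(BJ)/def2-SVP and the LUMO of partner B at -0.5 eV at B3LYP-D3(BJ)/def2-SVP. Between the two pairings, the gap from the HOMO of partner A to the LUMO of partner B at B3LYP-D3(BJ)/def2-SVP, 6.3 eV, is larger than the gap from the HOMO of partner B to the LUMO of partner A at B3LYP-D3(BJ)/def2-SVP, 4.6 eV.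

Energies last, and one convention covers them: unless the sentence names something else, read every energy as electronic energy at ωB97M-V/def2-TZVP on geometries from B3LYP-D3(BJ)/def2-SVP in the gas phase and every barrier as measured from the complex of the two partners. On the cost of reshaping the partners, the electronic distortion energy of partner A at B3LYP-D3(BJ)/def2-SVP in the gas phase, 15.0 kcal/mol, is larger than that of partner B, 9.7 kcal/mol. Against that cost stands an electronic interaction energy of -23.5 kcal/mol between the two distorted partners at the transition state at B3LYP-D3(BJ)/def2-SVP in the gas phase. The step as a whole comes with a -39.9 kcal/mol reaction energy in electronic energy between the minima at the two ends of the path at ωB97M-V/def2-TZVP//B3LYP-D3(BJ)/def2-SVP in the gas phase. The climb to the transition state comes out as an 11.6 kcal/mol barrier in electronic energy above the complex of the two partners at ωB97M-V/def2-TZVP//B3LYP-D3(BJ)/def2-SVP in the gas phase. The blind forecast of 14.0 kcal/mol for the barrier in electronic energy above the complex of the two partners at ωB97M-V/def2-TZVP//B3LYP-D3(BJ)/def2-SVP in the gas phase came out 2.4 kcal/mol too high.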